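`C[C@H]1CC[C@H]2C(C)(C)[C:7](=[O:5])[C@@]3(C)C[C@@H](O)[C@@]12C3.[IrH+:4]<-1<-2<-3<-4<-5(<-[cH]6[cH]1[cH-]2[cH]3[cH]46)[N:6](S(C)(=O)=O)CC[NH2:3]5`

My organic partner is a ketone, with O5 bonded to C7. C7 sits in a cyclohexane ring of a bridged carbon cage. On one flank of C7 I see a carbon with a pair of methyl groups. On the other flank I see a quaternary carbon with a methyl group. The cage also holds a cyclopentane ring with a hydroxyl group and another cyclopentane ring with a methyl group. I write the whole step down: `C[C@H]1CC[C@H]2C(C)(C)[C:7](=[O:5])[C@@]3(C)C[C@@H](O)[C@@]12C3.[IrH+:4]<-1<-2<-3<-4<-5(<-[cH]6[cH]1[cH-]2[cH]3[cH]46)[N:6](S(C)(=O)=O)CC[NH2:3]5>>C[C@H]1CC[C@H]2C(C)(C)[C@H:7]([OH:5])[C@@]3(C)C[C@@H](O)[C@@]12C3.[Ir+:4]<-1<-2<-3<-45(<-[cH]6[cH]1[cH]2[cH-]4[cH]36)[N:6](S(=O)(C)=O)CC[NH:3]5`.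

The source of geometries and energies is a neural network potential, OrbMol v2.

Now I read the metal partner, the second molecule on the left of the drawing. In the starting complex Ir4 carries cyclopentadienyl and a mesylated ethylenediamine. H4 sits on Ir4. N3 and N6 are both bonded to Ir4. N6 carries the sulfonyl group. N3 carries H3 and a second hydrogen. The charges drawn on the metal and on its ring cancel, and the complex is neutral. At the start and at the end the two drawn molecules form one complex.

I look at the other side of the drawing. There the ketone has become a secondary alcohol, and the cage keeps its first hydroxyl group. N3 keeps its second hydrogen. What happens here is the reduction of a carbonyl group by an iridium hydride and the amine bound beside it. By the drawing, C7-H4 and O5-H3 form while Ir4-H4 and N3-H3 break. This is one step of the cycle, from a complex taken as formed.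

The drawing leaves me some questions. How far has H4 travelled at the top? Does H3 leave N3 in step with it? Does the C7-O5 bond stretch on the way? Do the Ir4-N3 and Ir4-N6 bonds change? How straight are the paths of the moving hydrogens? What does the climb cost in energy?

I take my questions in order. Ir4-H4 is 1.59 Å in the starting form and 1.90 Å at the top of the barrier. C7-H4 is 1.27 Å at the top of the barrier and 1.10 Å in the final form. On to the next one. In the starting form N3-H3 is 1.02 Å, at the top of the barrier 1.21 Å. At the saddle point the hydride lies nearer to carbon than to the metal but still bridges both, and the proton is on the move. I move on to the carbonyl group. At the top of the barrier O5-C7 measures 1.32 Å; it is 1.22 Å in the starting form and 1.42 Å in the final form. Now I turn to the metal. In the starting form Ir4-N3 is 2.14 Å, at the top of the barrier 2.08 Å, in the final form 1.94 Å. Ir4-N6 moves from 2.09 Å through 2.08 Å at the top of the barrier to 2.01 Å. I check the paths next. At the top of the barrier the angle Ir4-H4-C7 comes to 149°, and the angle N3-H3-O5 is 165° at the top of the barrier. The saddle-point length of O5-H3 is left out, as the method fixes it less well. O5-H3 is 0.97 Å in the final form.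

That leaves my last question. OrbMol v2 imitates ωB97M-V/def2-TZVPD; a small network taught at this level on similar steps corrected the electronic energies. The electronic energies hold no zero-point energy, and a hydrogen moves in this step. The zero is the first minimum, in gas-phase electronic energy. The path passes through a saddle point 30.4 kcal/mol above the start. A single conformer and arrangement of the partners was followed, and a lower one is not ruled out. The step ends 12.4 kcal/mol above its start.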